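The two starting molecules are `COc1ccc([CH:8]=[N+:9]=[N-:1])cc1` and `Cl[C:4]#[CH:6]`. In the diazo compound, C8 carries one hydrogen and the methoxyphenyl ring, and it is joined to N9, which is joined in turn to the terminal nitrogen N1. As drawn, N9 bears the positive formal charge and N1 the negative one. In the alkyne, C4 bears the chlorine and C6 bears a hydrogen.

Which bonds can be made from here? The chain C8, N9, N1 offers two ends, and the alkyne offers two carbons, so a ring of five atoms can close in two orientations. On the substituted carbon at carbon path, C8-C4 forms and N1-C6 forms, giving `COc1ccc([C@H:8]2[N:9]=[N:1][CH:6]=[C:4]2Cl)cc1`. On the substituted carbon at nitrogen path, C8-C6 forms and N1-C4 forms, giving `COc1ccc([C@H]2C=C(Cl)N=N2)cc1`. The chlorine ends up beside the carbon that holds the aryl group in one product and beside the nitrogen in the other.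

What would one expect from the structures alone? The forecaster reasoned that the methoxy group would feed electron density toward C8 and that C8 would act as the nucleophilic end of the diazo compound. It reasoned that the empty orbital of the alkyne should be concentrated on the unsubstituted carbon C6, so that C8 should pair with C6 and leave N1 to close onto C4. The forecaster thought that putting the aryl-bearing C8 next to the hydrogen-bearing C6 would also avoid the worst contact with chlorine. The forecaster expected that the substituted carbon at nitrogen path would have the lower barrier, by a clear margin.

A convention for the energies is needed at this point: what follows is electronic energy at ωB97M-V/def2-TZVP on geometries from B3LYP-D3(BJ)/def2-SVP in the gas phase wherever nothing else is named, with each barrier counted from the separated molecules. On the question of the two barriers, the blind forecast that the substituted carbon at nitrogen path would have the lower barrier does not hold: the barrier in electronic energy above the separated molecules at ωB97M-V/def2-TZVP//B3LYP-D3(BJ)/def2-SVP in the gas phase on the substituted carbon at carbon path, 14.5 kcal/mol, and that on the substituted carbon at nitrogen path, 15.2 kcal/mol, are about the same.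

How wide is the gap between them? In the calculation, the barrier in electronic energy above the separated molecules at ωB97M-V/def2-TZVP//B3LYP-D3(BJ)/def2-SVP in the gas phase of the substituted carbon at nitrogen path and that of the substituted carbon at carbon path lie 0.7 kcal/mol apart, which counts as about the same.

What do the two saddle points look like? In each, the reacting atoms form a ring of five atoms. The optimised structure has lengths of 2.26 Å for C8-C4 and 2.35 Å for N1-C6 at the transition state of the substituted carbon at carbon path. Its rival shows lengths of 2.28 Å for C8-C6 and 2.33 Å for N1-C4 at the transition state of the substituted carbon at nitrogen path. As for the place of each saddle point along its path, the transition state is early in both paths.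

How far have the bonds changed there? For this, bond orders are Wiberg bond orders in the IAO basis, at B3LYP-D3(BJ)/def2-SVP. Set side by side, the two paths are about the same in the mean share of their change in bond order that the two forming bonds have made and the synchronicity, all at the transition state.

Where do the two paths end in energy? For the two ring products, the reaction energy in electronic energy between the separate, relaxed molecules of the two sides at ωB97M-V/def2-TZVP//B3LYP-D3(BJ)/def2-SVP in the gas phase on the substituted carbon at carbon path, -58.8 kcal/mol, and that on the substituted carbon at nitrogen path, -59.4 kcal/mol, are about the same.

What does the geometry's own level say on the barriers? There, the barrier in electronic energy above the separated molecules at B3LYP-D3(BJ)/def2-SVP in the gas phase on the substituted carbon at nitrogen path, 12.3 kcal/mol, is higher than that on the substituted carbon at carbon path, 10.9 kcal/mol.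

Which orientation can be named from the barriers given at the outset? On that count, the substituted carbon at carbon path and the substituted carbon at nitrogen path lie too close to name a winner.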